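The bonds at issue in `Fc1cc(F)cc([C:1]#[C:2][CH2:5][B:9]2OCCO2)c1.[CH2:3]=[O:7]>>Fc1cc(F)cc([C:1](=[C:2]=[CH2:5])[CH2:3][O:7][B:9]2OCCO2)c1` are C1-C3 and B9-O7, which form, and C5-B9, which breaks. The step drawn here, read from left to right, is a propargylboration of an aldehyde, in which the far end of the triple bond takes the carbonyl carbon over a ring of six.

The boron-bearing molecule, `Fc1cc(F)cc([C:1]#[C:2][CH2:5][B:9]2OCCO2)c1`, is built on a benzene ring with two fluorine atoms, each meta to the ring carbon that holds the alkyne. C1 is bonded to that ring carbon and triple-bonded to C2. C2 carries the methylene carbon C5, and C5 carries B9. Boron B9 is a member of a five-membered ring, in which its two oxygen neighbours are linked by a two-carbon bridge. The second molecule, `[CH2:3]=[O:7]`, is formaldehyde: C3 holds two hydrogens and a double bond to O7.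

The right side holds one molecule, `[CH2:5]=[C:2]=[C:1]([CH2:3][O:7][B:9]1OCCO1)c1cc(F)cc(F)c1`, an allene with C1, C2 and C5 as its three carbons. C1 carries the difluorophenyl ring and C3. C2 carries no hydrogen, and C5 is a terminal methylene group. C3 is a methylene carbon between C1 and O7. O7 is bonded to B9, which has three oxygen neighbours and no carbon neighbour. C2-C5 rises to a double bond, while C1-C2, triple on the left, is double on the right. O7-C3 drops to a single bond. Neither side bears a formal charge.

By reaction energy is meant the difference between the separate, relaxed molecules of the two sides; one set of geometries, optimised at B3LYP-D3(BJ)/def2-SVP, serves both levels; all energies are electronic energies in the gas phase. This step's reaction energy reads -42.5 kcal/mol at B3LYP/def2-SVP and -48.9 kcal/mol at B3LYP-D3(BJ)/def2-SVP: the reaction energy shifts by -6.4 kcal/mol. Within the class, over 48 counted steps, shifts run from -7.3 kcal/mol to -4.4 kcal/mol in eight cases of ten, with a median of -5.8 kcal/mol; this step is among those counted and lies inside that span. For a further step in this class, take 5.8 kcal/mol off the value at B3LYP/def2-SVP, and the result estimates that step's reaction energy at B3LYP-D3(BJ)/def2-SVP, with a margin of 1.5 kcal/mol (how far that span reaches from its median); that margin is on the change of level alone. Applied to this step, the rule turns -42.5 kcal/mol into -48.3 kcal/mol (less 5.8 kcal/mol), where B3LYP-D3(BJ)/def2-SVP gives -48.9 kcal/mol; the difference, 0.6 kcal/mol, is inside the margin; without the median shift the two values lie 6.4 kcal/mol apart.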